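The forecaster's eye would go straight to the reaction as drawn: `COC(=O)[N-:6]/[N+:3](C)=[N:5]/C.C[CH:2]=[CH2:7]>>COC(=O)[N:6]1[N:3](C)[N:5](C)[CH2:7][C@@H:2]1C`.

As drawn, from left to right, this step is a 1,3-dipolar cycloaddition of an azimine to an alkene.

Partner A is `C/[N:5]=[N+:3](\C)[N-:6]C(=O)OC`, which bears N3, N5 and N6, and partner B is `[CH2:7]=[CH:2]C`, which bears C2 and C7.

What can be read off the drawing? In partner A the chain N6, N3, N5 carries the formal charges. N6 is negative and bears the methoxycarbonyl group, N3 is positive and bears a methyl group, and N5 bears a methyl group and a double bond to N3. In partner B, C2 bears a methyl group and is double-bonded to the end carbon C7. Two bonds form, N5-C7 and N6-C2. The product ring holds five atoms: N3, N5, C7, C2 and N6.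

What would somebody expect from this alone? The forecaster reasoned that the ester-type group spreads the negative charge away from N6. It concluded that the filled orbital of partner B should feed the empty orbital of partner A, whose largest lobe was thought to sit on N5. The filled orbital of partner B was thought to be largest on C7. On this reasoning N5-C7 should be the more advanced bond, and N6-C2 should stay noticeably longer.

How high should the climb be? The forecaster judged that an unactivated alkene and an ester-stabilised dipole should meet a barrier higher than that of activated alkenes and within reach of a thermal reaction.

Where should the transition state lie? The forecaster argued that forming this ring should release a great deal of energy, so the transition state should not be late. The forecaster pictured one bond fairly advanced and the other still long, and it concluded that the transition state would be central.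

Now the calculation. What does the saddle point look like? It is a true one, with a single imaginary frequency of 362i cm-1.

How long are the two forming bonds there? The optimised structure has N5-C7 measuring 2.14 Å at the transition state; the forecast of 2.15 Å for N5-C7 was 0.01 Å too long, which counts as a hit.

The partner bond on the other side of the ring comes out with N6-C2 measuring 2.19 Å.

The forecast of 2.45 Å for N6-C2 was 0.26 Å too long.

Side by side, N5-C7 at the transition state, 2.14 Å, is shorter than N6-C2, 2.19 Å. The closed ring has N5-C7 measuring 1.46 Å at the product end of the path and N6-C2 measuring 1.48 Å. In the motion across the saddle point, of the stretching of the two forming bonds in the imaginary mode, N5-C7 makes up 51%.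

What does the step cost? Unless something else is named, an energy here is an electronic energy at ωB97M-V/def2-TZVP on geometries from B3LYP-D3(BJ)/def2-SVP in the gas phase, and a barrier is counted from the separated molecules. The whole step has a reaction energy in electronic energy between the separate, relaxed molecules of the two sides at ωB97M-V/def2-TZVP//B3LYP-D3(BJ)/def2-SVP in the gas phase that comes to -44.0 kcal/mol.

A first estimate of the climb is a barrier in electronic energy above the separated molecules at B3LYP-D3(BJ)/def2-SVP in the gas phase that comes to 5.8 kcal/mol. The 14.2 kcal/mol of electronic energy to distort partner A, the 7.2 kcal/mol of electronic energy to distort partner B and the electronic interaction energy of -15.6 kcal/mol between them add up to the barrier of 5.8 kcal/mol in electronic energy above the separated molecules at B3LYP-D3(BJ)/def2-SVP in the gas phase. Of the two distortions, the electronic distortion energy of partner B at B3LYP-D3(BJ)/def2-SVP in the gas phase, 7.2 kcal/mol, is smaller than that of partner A, 14.2 kcal/mol.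

The second estimate of the climb is a barrier in electronic energy above the separated molecules at ωB97M-V/def2-TZVP//B3LYP-D3(BJ)/def2-SVP in the gas phase that comes to 11.9 kcal/mol.

The blind forecast of 22.0 kcal/mol for the barrier in electronic energy above the separated molecules at ωB97M-V/def2-TZVP//B3LYP-D3(BJ)/def2-SVP in the gas phase was 10.1 kcal/mol too high.

One question remains: where on the path does the saddle point stand? By bond order is meant the Wiberg bond order in the IAO basis, by charge the IAO charge, at B3LYP-D3(BJ)/def2-SVP. The new bonds stand at an N5-C7 bond order of 0.38 at the transition state and an N6-C2 bond order of 0.33. The bonds already present in the framework show an N5-N3 bond order of 1.33, an N3-N6 bond order of 1.21 and a C7-C2 bond order of 1.52.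

Along the path the bonds change in one stage, and along the path N5-C7 and N6-C2 change together. N5-C7 has covered 38% of the way to its product bond order at the transition state, and N6-C2 has covered 35% of the way to its product bond order. On average the two forming bonds stand at 36% of their change in bond order. The structure has a synchronicity of 0.95 at the transition state.

The blind forecast that the transition state would be central does not hold: this is an early transition state.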